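`CC(C)C[C:7]1=[C:3](C)[CH2:5][N:9]=[N:4][CH2:6]1>>CC(C)C[C:7]([C:3](C)=[CH2:5])=[CH2:6].[N:4]#[N:9]`

`C[C:3]1=[C:7](F)[CH2:6][N:4]=[N:9][CH2:5]1>>C[C:3]([C:7](F)=[CH2:6])=[CH2:5].[N:4]#[N:9]`

One class holds both reactions shown: taken from left to right as drawn, either one is a retro-Diels-Alder loss of dinitrogen from a 3,6-dihydropyridazine to a diene.

One group separates the two structures: the isobutyl member has an isobutyl group on C7, and the fluoro member has a fluorine atom there. The left-hand side of each reaction holds one molecule, a six-membered ring of the atoms C7, C3, C5, N9, N4 and C6. The right-hand side holds two molecules, an open-chain diene and dinitrogen. The bonds C6-N4 and C5-N9 are gone on the right-hand side. The ring is open there, and N4 and N9 form a molecule of their own. C6-C7 rises to a double bond, and C3-C5 rises to a double bond. C7-C3, the double bond of the ring, drops to a single bond. N9-N4 is a double bond on the left-hand side and a triple bond on the right-hand side. On both sides the changed group sits directly on C7, an atom whose bonds change. In the ring, C7 is one end of the carbon-carbon double bond and is bonded to C6, which carries N4. In the diene, C7 is an inner carbon, bonded to C6 by the new double bond.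

Reactants and products keep their gas-phase structures, and the solvent model is applied to these in a single-point calculation; a reaction energy is, for both members, the difference between the separate, relaxed molecules of the two sides, left-hand side subtracted from right-hand side; two reaction energies within 1.0 kcal/mol of each other are too close to call; otherwise the more negative one is named as the lower; only the medium changes; the reaction energies stay electronic and at B3LYP-D3(BJ)/def2-SVP.

For the reaction energy in the gas phase the calculation returns -28.9 kcal/mol for the isobutyl member and -33.4 kcal/mol for the fluoro member; the difference comes to 4.5 kcal/mol, and the lower value belongs to the fluoro member.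

In a conductor-like polarizable continuum model of toluene, -26.8 kcal/mol is computed as the reaction energy of the isobutyl member, -31.5 kcal/mol as that of the fluoro member, so that the fluoro member lies 4.7 kcal/mol lower.

Run the fluoro member's reaction forwards and the isobutyl member's backwards, on paper: the energy of that exchange is the fluoro member's reaction energy less the isobutyl member's.

The shifts from the gas phase to the conductor-like model of toluene are +2.1 kcal/mol (the isobutyl member) and +1.9 kcal/mol (the fluoro member); the difference reads -4.5 kcal/mol in the gas phase and -4.7 kcal/mol in the conductor-like model of toluene and so changes by 0.2 kcal/mol.

From 253 reactions of this class 315 pairs were formed and counted: by size, reaction energies shift by 1.7 kcal/mol in the median and differences change by 0.2 kcal/mol; eight in ten differences change by no more than 0.4 kcal/mol; ranking is possible in the gas phase for 240 pairs: in the conductor-like model of toluene the ranking comes out the same in 233, opposite in none, too close to call in 7; that count includes this pair.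

Given a further pair from this class, the difference in the conductor-like model of toluene can be put equal to the one in the gas phase, a rule that is off by 0.4 kcal/mol or less eight times out of ten; the ranking is kept in 233 of 240 ranked pairs; single reaction energies are shifted at least twice as much, 1.7 kcal/mol against 0.2 kcal/mol in the median; what is measured is the change of medium, not the error of the continuum model.

Carried over unchanged, this pair's difference would be off by 0.2 kcal/mol, within the 0.4 kcal/mol allowed; in the gas phase as in the conductor-like model of toluene, the lower reaction energy belongs to the fluoro member.

How often such an estimate holds was counted on some computed cases of the class; for further cases it may hold less often.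

B3LYP-D3(BJ)/def2-SVP puts the gas-phase reaction energies too high: on the same geometries ωB97M-V/def2-TZVP gives -34.6 kcal/mol for the isobutyl member and -38.9 kcal/mol for the fluoro member.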